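Which bonds get made and which get broken here, by atom label, in `CO[CH:9]=[C:4]=O.C1CO[CH:5]=[CH:8]C1>>CO[C@@H:9]1[C:4](=O)[C@H:5]2OCCC[C@@H:8]12`? As drawn, from left to right, this step is a [2+2] cycloaddition of a ketene with an alkene to a cyclobutanone. C9-C8 and C4-C5 are the two new bonds. C9-C4 drops to a single bond, and C5-C8 drops to a single bond. Nothing comes off either partner, and both of those atom pairs stay bonded in the product.

The left partner is methoxyketene, a short cumulated chain of C9, C4 and a terminal oxygen, joined by two consecutive double bonds. C9 carries one hydrogen and a methoxy group, attached through the methoxy oxygen. C4 carries no hydrogen: its neighbours are C9 and the terminal oxygen.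

The right partner is a dihydropyran, a six-membered ring of five carbons and one oxygen, with its one double bond between C5 and C8. C5 is bonded directly to the ring oxygen and carries one hydrogen. C8 carries one hydrogen and is bonded to a ring methylene, the start of a chain of three methylene groups that leads back to the ring oxygen. So C9, the carbon with the methoxy group, pairs with C8, and C4 pairs with C5, the carbon with the ring oxygen.

What is new in the product is a four-membered ring of C9, C4, C5 and C8, fused to the six-membered ring along C5-C8. C4 is now a ketone carbon within that ring. The product as drawn has defined configuration at C9, C5 and C8, three stereocentres where neither reactant has any.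

Counted from the separated molecules: electronic energies, gas phase, geometries from B3LYP-D3(BJ)/def2-SVP throughout. +3.5 kcal/mol: by so much this step's barrier moves from B3LYP-D3(BJ)/def2-SVP, 12.1 kcal/mol, to B3LYP-D3(BJ)/def2-TZVP, 15.6 kcal/mol. Among the 87 steps of its class computed alike the median move is +2.9 kcal/mol; between +2.0 kcal/mol and +4.0 kcal/mol lie eight of ten: this step lies inside that span. What to allow for on a next step of this class computed alike: 1.1 kcal/mol around the barrier at B3LYP-D3(BJ)/def2-SVP with the class's median added, as in eight of ten or more of these steps. On this step itself 12.1 kcal/mol with the median added gives 15.0 kcal/mol, 0.6 kcal/mol from the 15.6 kcal/mol at B3LYP-D3(BJ)/def2-TZVP: within that allowance; with nothing added the two barriers lie 3.5 kcal/mol apart; this step is one of the 87 steps counted.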